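What can be read off before anything is computed? The azide `[N-:1]=[N+:5]=[N:2]c1ccc(F)cc1` is a chain of three nitrogens: N2 carries the fluorophenyl ring, N5 stands in the middle, and N1 is the bare terminus. The alkene `[CH2:4]=[C:8](C)CC#N` has its double bond between C4, a bare methylene end, and C8, which carries a methyl group and a cyanomethyl group. One alkene end has two substituents and the other has none; one azide end has an aryl ring and the other has nothing. A ring of five atoms must close from these two molecules, and the drawing alone leaves open which nitrogen meets which carbon.

That leaves two paths to keep apart. On the path named substituted carbon at terminal nitrogen, `Fc1ccc([N:2]=[N+:5]=[N-:1])cc1.C[C:8](CC#N)=[CH2:4]>>C[C@:8]1(CC#N)[N:1]=[N:5][N:2](c2ccc(F)cc2)[CH2:4]1`, N2-C4 and N1-C8 form. On the path named substituted carbon at substituted nitrogen, `Fc1ccc([N:2]=[N+:5]=[N-:1])cc1.C[C:8](CC#N)=[CH2:4]>>C[C@@:8]1(CC#N)[N:2](c2ccc(F)cc2)[N:5]=[N:1][CH2:4]1`, N2-C8 and N1-C4 form. On each, the double bond between C4 and C8 drops to a single bond, as does that between N2 and N5. Only the pairing of the ends tells the two apart.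

What would one guess from these structures alone, with no number at hand? The forecaster reasoned that the alkene would act as the donor and have its largest filled lobe on C4. It reasoned that the azide would act as the acceptor and have its empty orbital concentrated on N1. The forecaster judged that N1 with C4 and N2 with C8 would be the best orbital match. It thought that positive character on C8 would be stabilised by the methyl group. The forecaster argued that the fluorophenyl ring near the methyl and cyanomethyl groups would trim this preference and leave it in place. The forecaster expected that the substituted carbon at substituted nitrogen path would have the lower barrier.

The setting, unless another is named: electronic energy, ωB97M-V/def2-TZVP//B3LYP-D3(BJ)/def2-SVP, the gas phase, with a barrier measured from the separated molecules. Concerning the two barriers, the blind forecast that the substituted carbon at substituted nitrogen path would have the lower barrier does not hold: the barrier in electronic energy above the separated molecules at ωB97M-V/def2-TZVP//B3LYP-D3(BJ)/def2-SVP in the gas phase on the substituted carbon at substituted nitrogen path, 18.7 kcal/mol, and that on the substituted carbon at terminal nitrogen path, 18.9 kcal/mol, are about the same.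

A sceptic wants the gap itself in plain view before reading anything into it. The barrier in electronic energy above the separated molecules at ωB97M-V/def2-TZVP//B3LYP-D3(BJ)/def2-SVP in the gas phase of the substituted carbon at terminal nitrogen path and that of the substituted carbon at substituted nitrogen path lie 0.2 kcal/mol apart, which counts as about the same. What can be said about a winner? The substituted carbon at substituted nitrogen path and the substituted carbon at terminal nitrogen path lie too close to name a winner.

The next thing to know is what the two transition states look like. At each of them the reacting atoms form a ring of five atoms. Both paths share that shape, and a finer measure is needed for each new bond. By bond order is meant the Wiberg bond order in the IAO basis, at B3LYP-D3(BJ)/def2-SVP.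

Take the substituted carbon at terminal nitrogen path and ask how far each new bond has come. N2-C4 has made 35% of its change in bond order at the transition state of the substituted carbon at terminal nitrogen path, and N1-C8 has made 36% of its change in bond order. Now the same question for the substituted carbon at substituted nitrogen path. N2-C8 has made 31% of its change in bond order at the transition state of the substituted carbon at substituted nitrogen path, and N1-C4 has made 42% of its change in bond order.

Do those four shares differ once each pair is averaged? The mean share of their change in bond order that the two forming bonds have made at the transition state of the substituted carbon at substituted nitrogen path, 36%, and that at the transition state of the substituted carbon at terminal nitrogen path, 36%, are about the same. Where does this place the saddle points on their paths? The transition state is early in both paths.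

An average can hide an uneven pair, and a separate number is needed for how evenly the two bonds move within one transition state. The synchronicity at the transition state of the substituted carbon at terminal nitrogen path, 0.98, is larger than that at the transition state of the substituted carbon at substituted nitrogen path, 0.85.

What of the far end of each path, the finished ring? The reaction energy in electronic energy between the separate, relaxed molecules of the two sides at ωB97M-V/def2-TZVP//B3LYP-D3(BJ)/def2-SVP in the gas phase on the substituted carbon at substituted nitrogen path, -28.5 kcal/mol, is higher than that on the substituted carbon at terminal nitrogen path, -31.9 kcal/mol.

One check remains, on how much the barriers hang on the method. The barrier in electronic energy above the separated molecules at B3LYP-D3(BJ)/def2-SVP in the gas phase on the substituted carbon at substituted nitrogen path, 12.2 kcal/mol, and that on the substituted carbon at terminal nitrogen path, 12.7 kcal/mol, are about the same.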